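I start with what is drawn. The first molecule is `[CH:1]#[N+:8][NH-:3]`. C1 carries one hydrogen. N8 sits in the middle and carries the formal plus charge. N3 carries one hydrogen and the formal minus charge. The second molecule is `C[C:9]#[C:5]c1cccc(Cl)c1`. C9 bears a methyl group. C5 bears the chlorophenyl ring. So the alkyne has two different ends, and the dipole has two different ends.

I see two ways to pair them, and each pairing closes a five-membered ring. Two bonds form on each path. Path 2 is `[CH:1]#[N+:8][NH-:3].C[C:9]#[C:5]c1cccc(Cl)c1>>C[c:9]1[nH:3][n:8][cH:1][c:5]1-c1cccc(Cl)c1`. C1-C5 forms and N3-C9 forms. That puts the chlorophenyl ring on the carbon next to C1 and the methyl group on the carbon next to N3. Path 1 is `[CH:1]#[N+:8][NH-:3].C[C:9]#[C:5]c1cccc(Cl)c1>>C[c:9]1[cH:1][n:8][nH:3][c:5]1-c1cccc(Cl)c1`. C1-C9 forms and N3-C5 forms. Here the methyl group sits on the carbon next to C1 and the chlorophenyl ring on the carbon next to N3. I commit to this fork: the same atoms react, and only the pairing changes.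

What would one expect from these structures? The forecaster reasoned that the dipole carbon C1 should be the nucleophilic end, with the largest lobe of the highest occupied orbital. It argued that the aryl ring should draw the lowest unoccupied orbital toward itself and leave the larger accepting lobe on C9. Large lobe on large lobe would then join C1 to C9. The forecaster thought that charge left on C5 would spread into the aryl ring and that charge left on C9 would have no outlet. The forecaster expected that path 1 would have the lower barrier.

The setting, unless another is named: electronic energy, ωB97M-V/def2-TZVP//B3LYP-D3(BJ)/def2-SVP, the gas phase, with a barrier measured from the separated molecules. Now to the barriers: the blind forecast that path 1 would have the lower barrier does not hold: the barrier in electronic energy above the separated molecules at ωB97M-V/def2-TZVP//B3LYP-D3(BJ)/def2-SVP in the gas phase on path 1, 11.0 kcal/mol, and that on path 2, 10.7 kcal/mol, are about the same. Next I take the gap. The barrier in electronic energy above the separated molecules at ωB97M-V/def2-TZVP//B3LYP-D3(BJ)/def2-SVP in the gas phase of path 2 and that of path 1 lie 0.3 kcal/mol apart, which counts as about the same. Path 2 and path 1 lie too close to name a winner.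

I walk to the saddle points, path 2 first. Its saddle point shows 2.31 Å for C1-C5 and 2.41 Å for N3-C9 at the transition state of path 2. Then path 1 shows 2.30 Å for C1-C9 and 2.47 Å for N3-C5 at the transition state of path 1.

I need a yardstick for how far these bonds have come: the bond orders are of Wiberg's kind, in the IAO basis, at B3LYP-D3(BJ)/def2-SVP. How far have they come? The mean share of their change in bond order that the two forming bonds have made at the transition state of path 1, 16%, and that at the transition state of path 2, 16%, are about the same. The transition state is early in both paths.

How evenly does each path share the work between its two bonds? At the transition state of path 2, C1-C5 and N3-C9 are about equally far along. At the transition state of path 1, C1-C9 and N3-C5 are about equally far along. The synchronicity at the transition state of path 1, 0.87, is smaller than that at the transition state of path 2, 0.94.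

Now the products. Path 2 ends at `Cc1[nH]ncc1-c1cccc(Cl)c1`, and path 1 ends at `Cc1cn[nH]c1-c1cccc(Cl)c1`. The reaction energy in electronic energy between the separate, relaxed molecules of the two sides at ωB97M-V/def2-TZVP//B3LYP-D3(BJ)/def2-SVP in the gas phase on path 2, -109.4 kcal/mol, is lower than that on path 1, -107.8 kcal/mol.

One pair of barriers remains. The barrier in electronic energy above the separated molecules at B3LYP-D3(BJ)/def2-SVP in the gas phase on path 1, 7.9 kcal/mol, and that on path 2, 8.2 kcal/mol, are about the same.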